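`COC(=O)[C:5]1=[C:6](COC(C)=O)[CH2:7][N:1]=[N:4][CH2:8]1`

The drawn molecule is a six-membered ring. The methyl ester group sits on C5 and the acetoxymethyl group on C6, and these two carbons share the ring double bond. Next to them stand the two methylene carbons: C7 is joined to C6, and C8 is joined to C5. C7 carries N1, C8 carries N4, and N1 and N4 are joined by a double bond. The reaction as drawn is `COC(=O)[C:5]1=[C:6](COC(C)=O)[CH2:7][N:1]=[N:4][CH2:8]1>>COC(=O)[C:5]([C:6](COC(C)=O)=[CH2:7])=[CH2:8].[N:1]#[N:4]`. As drawn, from left to right, this step is a retro-Diels-Alder loss of dinitrogen from a 3,6-dihydropyridazine to a diene.

C7-N1 and C8-N4 break, and the two nitrogens leave as dinitrogen. C7-C6 rises to a double bond, and so does C5-C8. C6-C5 drops to a single bond, and N4-N1 rises to a triple bond.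

From these structures the forecaster reasoned that both carbon-nitrogen bonds should break in one pericyclic event, through a single transition state with no intermediate. It argued that dinitrogen should be a very stable fragment to lose. It reasoned that so large a driving force should give an early transition state that looks like the reactant. The forecaster guessed the height of the barrier from that same driving force. The forecaster reasoned that stretching C7-N1 should build an allylic unit over C7, C6 and C5 with the ester group at its terminus. Stretching C8-N4 should instead place the ester group on the central atom of the allylic unit, and that position should help little. So C7-N1 was expected to lengthen ahead of C8-N4.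

Now to the calculation. The level is B3LYP-D3(BJ)/def2-SVP in the gas phase and the energies are given in electronic energy, unless something else is named; a barrier is counted from the minimum at the reactant end of the path. The bond orders are of Wiberg's kind, in the IAO basis and the charges are IAO charges.

On C7-N1 and C8-N4, the calculation finds that at 24% of the stretch of the path in which the bonds change the electronic energy at B3LYP-D3(BJ)/def2-SVP in the gas phase is 8.4 kcal/mol above the minimum at the reactant end of the path, with C7-N1 at 1.85 Å (bond order 0.59), C8-N4 at 1.73 Å (0.68). Where does the transition state lie? The transition state comes at 28% of the stretch of the path in which the bonds change. The blind forecast that the transition state would be early holds: judged by how far the bond changes have come, the transition state is early.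

How high is the climb? The calculation gives a barrier in electronic energy above the minimum at the reactant end of the path at B3LYP-D3(BJ)/def2-SVP in the gas phase that comes to 8.7 kcal/mol. Beside it stands a barrier in electronic energy above the minimum at the reactant end of the path at ωB97M-V/def2-TZVP//B3LYP-D3(BJ)/def2-SVP in the gas phase that comes to 11.2 kcal/mol. On the height of the climb, the blind forecast of 25.0 kcal/mol for the barrier in electronic energy above the minimum at the reactant end of the path at B3LYP-D3(BJ)/def2-SVP in the gas phase was 16.3 kcal/mol too high. For the shape of the path, the blind forecast that the path would run in one stage holds: the path runs in one stage.

Do C7-N1 and C8-N4 change together or one after the other? C7-N1 is half changed at 33% of the stretch of the path in which the bonds change, and C8-N4 is half changed at 38% of that stretch. The blind forecast that C7-N1 would change before C8-N4 along the path stays open: the calculation does not settle it.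

Once more on C7-N1 and C8-N4, the computed path shows that at 96% of the stretch of the path in which the bonds change the electronic energy at B3LYP-D3(BJ)/def2-SVP in the gas phase is 19.4 kcal/mol below the minimum at the reactant end of the path, with C7-N1 at 2.52 Å (bond order 0.05), C8-N4 at 2.48 Å (0.06). At 96% of that stretch the path is not yet at its end: the energy there lies 11.8 kcal/mol above the minimum at the product end of the path. The whole step comes with a reaction energy in electronic energy between the minima at the two ends of the path at B3LYP-D3(BJ)/def2-SVP in the gas phase that comes to -31.2 kcal/mol. On the same geometries the more reliable ωB97M-V/def2-TZVP gives this step a reaction energy of -36.8 kcal/mol.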